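Start with the groups, and you need nothing but the drawing: `Cl[C:1]1=[C:4](c2ccccn2)[O:7][C:3](=[O:9])[C:10]1=[O:6]>>[O+:9]#[C-:3].Cl[C:1]([C:4](c1ccccn1)=[O:7])=[C:10]=[O:6]`. What sits on the reacting atoms? C1 bears a chlorine atom. C4 bears a pyridine ring, joined through the ring carbon next to the pyridine nitrogen. C3 carries O9 as a carbonyl oxygen, and C10 carries O6 as a carbonyl oxygen, so you have two carbonyl carbons bonded to each other. O7 is the ring oxygen, bonded to C4 on one side and to C3 on the other. Now count round the ring of `[O:9]=[C:3]1[O:7][C:4](c2ccccn2)=[C:1](Cl)[C:10]1=[O:6]`: C1, C4, O7, C3, C10, five atoms, and C1-C4 is drawn as its carbon-carbon double bond. No hydrogen sits on any of these five ring atoms.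

The step drawn here, read from left to right, is a loss of carbon monoxide from a furan-2,3-dione to an alpha-oxoketene.

What has to happen to get from left to right? Where does the ring open? Two bonds break, O7-C3 and C3-C10, and you will notice that these are the two ring bonds at C3. No new bond forms between atoms that were unbonded in the ring. C3 goes off with O9 and nothing else, and this pair is the small product, `[C-:3]#[O+:9]`, carbon monoxide, with a formal negative charge on C3 and a formal positive charge on O9. C3-O9, a double bond as drawn in the ring, is a triple bond in that product.

And what remains of the ring? You are left with an open chain, `[O:6]=[C:10]=[C:1](Cl)[C:4](=[O:7])c1ccccn1`. Walk along it from the pyridine end. O7-C4 rises to a double bond, so O7 is now a ketone oxygen on C4, and C4 still carries the pyridine ring. C1-C4 drops to a single bond. C10-C1 rises to a double bond, so C10 now stands between C1 and O6 with a double bond to each, and that is the ketene unit. Does any bond to the chlorine or to the pyridine ring change? None does. C1 ends up between the ketone carbon C4 and the ketene carbon C10, with the chlorine still on it.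

A bond's progress is the share made of its change in Wiberg bond order from end to end of the path; the energies, electronic, in the gas phase, at B3LYP-D3(BJ)/def2-SVP, count from the minimum at the reactant end of the path. The step has a barrier of 34.8 kcal/mol and a reaction energy of +24.7 kcal/mol. The saddle point has O7-C3 at 2.14 Å (bond order 0.20) and C3-C10 at 2.12 Å (bond order 0.32). The 158 steps of its class, computed alike, have a median of 69% for how far the two breaking bonds have come at the saddle point, and eight of ten lie between 65% and 74%; here it is 72% on the mean: this step lies inside that span. Of these steps the half with a reaction energy of +18.8 kcal/mol or under has its saddle points at a median of 67%, the other half at 72%: in this class the bonds have come less far at the saddle points of the less uphill steps; this step is of the more uphill half. Three classes, computed alike and ordered by their median reaction energies, each with that median and, behind it, the median of how far the bonds have come at its saddle points: a 1,3-dipolar cycloaddition of a nitrile sulfide to an alkyne, 205 steps: -75.4 kcal/mol, 18%; a 6 pi electrocyclic ring closure, 174 steps: -22.7 kcal/mol, 40%; this step's class, 158 steps: +18.8 kcal/mol, 69%. Over the steps of this step's class the bond in O7-C3's place is the further along at the saddle point in 78 of every 100, the one in C3-C10's place in 0; in 22 the two are level or no call can be made; in this step O7-C3 is the further along. Within 5 points of the median of this step's class: there lie eight of ten or more of its steps, and so much a next step of the class has to allow for; less far the less uphill that next step is.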